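`Cl[C:3]#[N+:1][O-:9].COc1ccc(C[C:2]#[CH:8])cc1>>COc1ccc(C[c:2]2[c:3](Cl)[n:1][o:9][cH:8]2)cc1`

`[CH:3]#[N+:1][O-:9].COc1ccc(C[C:2]#[CH:8])cc1>>COc1ccc(C[c:2]2[cH:3][n:1][o:9][cH:8]2)cc1`

Each of the two reactions drawn here, read from left to right, is a 1,3-dipolar cycloaddition of a nitrile oxide to an alkyne.

The alkyne is the same in both reactions: C2 is triple-bonded to C8, C8 carries a hydrogen, and C2 carries a methylene group that links it to a benzene ring with a methoxy group para to that link. The atom sequence of the dipole is shared as well: C3 is triple-bonded to N1, which bears a formal positive charge, and N1 is bonded to O9, which bears a formal negative charge. In both the chloro member and the hydrogen member, two bonds form, C3-C2 and O9-C8, and the atoms C3, N1, O9, C8 and C2 close a ring of five atoms. No bond is drawn as breaking: the C3-N1 and C2-C8 triple bonds of the reactants appear as bonds of the new ring. The one group that differs stands on C3: a chloro group in the chloro member, a hydrogen atom in the hydrogen member. C3 is one end of the new C3-C2 bond, which places the changed group directly on a reacting atom. Each product is an isoxazole in which O9 is bonded to N1 and C8, C2 keeps the methylene link to the methoxyphenyl ring, and C8 keeps its hydrogen. The chloro member gives the isoxazole with chlorine on C3, the hydrogen member the isoxazole with hydrogen on C3.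

Gaps of 1.0 kcal/mol or less are left uncalled; electronic energy and the gas phase apply to every barrier here; a barrier means, for both members, the height above the separated molecules; the energies at both levels rest on the geometries optimised at B3LYP-D3(BJ)/def2-SVP. The barriers at B3LYP-D3(BJ)/def2-SVP are 5.0 kcal/mol for the chloro member and 11.3 kcal/mol for the hydrogen member; between the two lies a gap of 6.3 kcal/mol, the chloro member being the lower. At ωB97M-V/def2-TZVP, the chloro member has a barrier of 10.1 kcal/mol and the hydrogen member one of 15.5 kcal/mol; the chloro member's is the lower by 5.4 kcal/mol. The barriers move by +5.1 kcal/mol for the chloro member and by +4.2 kcal/mol for the hydrogen member between B3LYP-D3(BJ)/def2-SVP and ωB97M-V/def2-TZVP; the gap, the hydrogen member's barrier less the chloro member's, goes from +6.3 kcal/mol to +5.4 kcal/mol: a move of 0.9 kcal/mol. For the 101 pairs counted in this class, which 82 reactions make up, the sizes of the moves have these medians: 4.2 kcal/mol for a barrier, 0.3 kcal/mol for a gap; for eight of ten gaps the move is 0.8 kcal/mol or less; of the 51 pairs whose gap is called at B3LYP-D3(BJ)/def2-SVP, the order at ωB97M-V/def2-TZVP is the same in 43, the reverse in none and too close to call in 8; this pair is among those counted. As for a further pair of this class, the gap at B3LYP-D3(BJ)/def2-SVP stands for the gap at ωB97M-V/def2-TZVP, give or take 0.8 kcal/mol in eight cases of ten; against a gap's 0.3 kcal/mol, a barrier's own median move is 4.2 kcal/mol: twice as much or more; how true either level is lies outside these numbers. Here the gap moves by 0.9 kcal/mol, which is beyond the allowance of 0.8 kcal/mol; and the order stands: the lower barrier is the chloro member's at B3LYP-D3(BJ)/def2-SVP and at ωB97M-V/def2-TZVP.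

How often such an estimate holds was counted on some computed cases of the class; for further cases it may hold less often.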